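Which bonds have to be made and broken between the labelled atoms of this reaction? Here it is as drawn: `CC(=O)OC[C@:1]12[CH:11]=[CH:10][C@H:4]([CH2:8][CH2:6]1)[C:9](C#N)=[C:3]2C#N>>CC(=O)OC[c:1]1[cH:11][cH:10][cH:4][c:9](C#N)[c:3]1C#N.[CH2:8]=[CH2:6]`. As drawn, from left to right, this step is a retro-Diels-Alder loss of an alkene from a bicyclooctadiene to an arene. Two bonds break, C1-C6 and C4-C8, and no two atoms that stand apart in the reactant become bonded. Every other change lies between atoms that are already joined.

What do these bonds hold together? C1 and C4 are the two bridgeheads of the reactant, and three two-carbon bridges join them. One bridge is C11 and C10, with a double bond between them. Another is C3 and C9, also joined by a double bond. The third is C6 and C8, joined by a single bond. C1 is bonded to C11, C3 and C6, and C4 to C10, C9 and C8. Any two bridges close a six-membered ring with the bridgeheads.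

What sits at the reacting atoms? C1 carries the acetoxymethyl group and C4 a hydrogen. C3 and C9 each carry a cyano group, C10 and C11 each carry a hydrogen, and C6 and C8 are methylene carbons.

What becomes of the saturated bridge? It leaves as ethylene, `[CH2:8]=[CH2:6]`: C8-C6 rises to a double bond. And the other six carbons? C1-C11, C1-C3, C10-C4 and C4-C9 gain double-bond character, and C11-C10 and C9-C3 drop from double bonds to ring bonds of the arene. What is new in `CC(=O)OC[c:1]1[cH:11][cH:10][cH:4][c:9](C#N)[c:3]1C#N` is the arene ring itself, with the acetoxymethyl group on C1 and the two cyano groups on the adjacent carbons C3 and C9.

In this class one molecule passes through the saddle point; level, geometries and harmonic frequencies: B3LYP-D3(BJ)/def2-SVP, gas phase; both barriers count from the reactant at its lowest located minimum. The energy that vibrations keep at absolute zero, the zero-point energy, differs between starting point and saddle point: that difference is added. The barrier goes from 30.4 kcal/mol in electronic energy to 27.7 kcal/mol with zero-point energy: by -2.7 kcal/mol. 113 reactions counted for the class: a median correction of -2.7 kcal/mol, four in five between -3.0 kcal/mol and -2.5 kcal/mol. Among these reactions a correction of -2.7 kcal/mol brought the electronic barrier to the one with zero-point energy, within a margin of 0.3 kcal/mol, in at least four cases in five. For this reaction the median correction gives 27.7 kcal/mol, the computed barrier 27.7 kcal/mol: a gap of 0.0 kcal/mol, inside the margin.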